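Looking at `[CH2:5]=[O+:6][O-:9].Cc1ccc([CH:7]=[CH2:8])cc1>>Cc1ccc([C@@H:7]2[CH2:5][O:6][O:9][CH2:8]2)cc1` the forecaster thought the carbonyl oxide a very reactive dipole. The step drawn here, read from left to right, is a 1,3-dipolar cycloaddition of a carbonyl oxide to an alkene. Partner A is `[CH2:5]=[O+:6][O-:9]`, which bears C5, O6 and O9, and partner B is `[CH2:8]=[CH:7]c1ccc(C)cc1`, which bears C7 and C8.

Read the drawing atom by atom. C5 is the carbon of the dipole, O6 is its central oxygen with the formal plus charge, and O9 is its terminal oxygen with the formal minus charge. C7 is the vinyl carbon that carries the para-methylphenyl ring, and C8 is the terminal methylene of the same vinyl group. C5-C7 forms and O9-C8 forms. C5-O6 drops to a single bond, and C7-C8 drops to a single bond. The product holds a five-membered ring with two oxygens side by side, and the aryl group hangs from that ring.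

The forecaster reasoned that the orbitals of this dipole should lie close to those of an electron-rich alkene, so the barrier from the weakly bound complex should be low. It reasoned that the aryl group on C7 should bring the barrier down further by stabilizing any partial charge on that benzylic carbon. The forecaster expected the two new bonds to differ clearly in length at the transition state. The forecaster pictured O9 as the seat of the negative charge and the most nucleophilic site of the dipole. That oxygen should attack the exposed terminal carbon C8 and, the forecaster mistakenly reasoned, leave partial positive character on C7, where the ring could delocalize it (nucleophilic attack on C8 would instead leave C7 partly negative). C5 would then bond to C7 later along the path, so C5-C7 should stay clearly the longer of the two new bonds at the transition state. It pictured both new bonds as still long at that point. The forecaster concluded that a low and exothermic step of this kind should have an early transition state.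

Now the geometry of the saddle point. The optimised transition state has C5-C7 measuring 2.49 Å at the transition state. The forecast of 2.45 Å for C5-C7 was 0.04 Å too short, which counts as a hit. The oxygen-carbon contact comes in with O9-C8 measuring 2.31 Å. The forecast of 2.10 Å for O9-C8 was 0.21 Å too short. The finished ring then has C5-C7 measuring 1.56 Å at the product end of the path and O9-C8 measuring 1.42 Å.

How far have the bonds come by the saddle point? Charges are IAO charges and bond orders are Wiberg bond orders in the IAO basis, at B3LYP-D3(BJ)/def2-SVP. The forming bonds show a bond order of 0.20 for C5-C7 at the transition state and a bond order of 0.22 for O9-C8. The drawn double bonds stand at a bond order of 1.44 for C5-O6 and a bond order of 1.66 for C7-C8. Counted against the whole change, C5-C7 has made 20% of its change in bond order, and O9-C8 has made 22% of its change in bond order. Across the pair, the two forming bonds have made 21% of their change in bond order on average. At the transition state, O9-C8 and C5-C7 are about equally far along. The blind forecast that the transition state would be early holds: the transition state is early.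

Next the orbitals of the separate molecules. The dipole starts with the HOMO of partner A at -6.7 eV at B3LYP-D3(BJ)/def2-SVP and the LUMO of partner A at -2.6 eV at B3LYP-D3(BJ)/def2-SVP. The alkene brings the HOMO of partner B at -6.1 eV at B3LYP-D3(BJ)/def2-SVP and the LUMO of partner B at -1.0 eV at B3LYP-D3(BJ)/def2-SVP. Across the pair, the gap from the HOMO of partner A to the LUMO of partner B at B3LYP-D3(BJ)/def2-SVP, 5.7 eV, is larger than the gap from the HOMO of partner B to the LUMO of partner A at B3LYP-D3(BJ)/def2-SVP, 3.5 eV.

Then the energy bill. What follows is electronic energy at ωB97M-V/def2-TZVP on geometries from B3LYP-D3(BJ)/def2-SVP in the gas phase wherever nothing else is named, with each barrier counted from the complex of the two partners. On the cost of bending the two molecules, the electronic distortion energy of partner B at B3LYP-D3(BJ)/def2-SVP in the gas phase, 1.9 kcal/mol, is smaller than that of partner A, 3.5 kcal/mol. Against that cost the calculation sets an electronic interaction energy of -12.1 kcal/mol between the two distorted partners at the transition state at B3LYP-D3(BJ)/def2-SVP in the gas phase. Over the whole step it reports a reaction energy of -61.7 kcal/mol in electronic energy between the minima at the two ends of the path at ωB97M-V/def2-TZVP//B3LYP-D3(BJ)/def2-SVP in the gas phase. The climb itself comes out as a 3.5 kcal/mol barrier in electronic energy above the complex of the two partners at ωB97M-V/def2-TZVP//B3LYP-D3(BJ)/def2-SVP in the gas phase. The blind forecast of 7.0 kcal/mol for the barrier in electronic energy above the complex of the two partners at ωB97M-V/def2-TZVP//B3LYP-D3(BJ)/def2-SVP in the gas phase was 3.5 kcal/mol too high.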